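`[H]/N=[C:1](/C)[C:5](C)(C)[C:8](N)=[O:4]`

To make C1-O4 and break C5-C1 in `[H]/N=[C:1](/C)[C:5](C)(C)[C:8](N)=[O:4]>>[H]/N=[C:1](/C)[O:4][C:8](N)=[C:5](C)C`, what barrier does the calculation give in two kinds of calculation, where does this step stand among its like, and what is to be allowed for on a next step of its class? By its class are meant the steps of two public data sets, computed anew, that share its pattern of bonds formed, broken and changed in order between the same elements.

The reactant is an open-chain molecule built around C5, a carbon with four carbon neighbours: two methyl groups, C1 and C8. C1 is the carbon of an imine: it carries a methyl group and a double bond to a nitrogen that bears one hydrogen. C8 is the carbon of a primary amide: it carries an amino group and a double bond to O4. As drawn, O4 and C1 are linked only through C8 and C5. Four bonds change, all among these four atoms. C1-O4 forms, joining the amide oxygen to the imine carbon. C5-C1 breaks, which detaches the imine carbon from C5. C5-C8 rises to a double bond, and C8-O4 drops to a single bond. No hydrogen shifts in this step, and the methyl groups, the amino group and the imine nitrogen stay on the atoms that carry them in the reactant. At the saddle point the reacting atoms C1, C5, C8 and O4 form a ring of four atoms. The product is an open-chain isomer of the reactant, neutral as drawn. New in it is the oxygen link: O4 now joins C1 to C8, and C8 bears a double bond to C5, which keeps its two methyl groups.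

The geometries come from B3LYP-D3(BJ)/def2-SVP; the barriers, electronic energies in the gas phase, count from the minimum at the reactant end of the path. Between M06-2X/def2-TZVP and ωB97M-V/def2-TZVP this step's barrier moves by 0.0 kcal/mol: from 65.5 kcal/mol to 65.5 kcal/mol. Its class, 241 steps computed alike, has a median of -0.4 kcal/mol for that change, with eight of ten from -1.3 kcal/mol to +0.7 kcal/mol: this step lies inside that span. Between M06-2X/def2-TZVP and ωB97M-V/def2-TZVP the class's median move is small, -0.4 kcal/mol: on a next step of this class computed alike it is the allowance that counts: 1.1 kcal/mol around the barrier at M06-2X/def2-TZVP with the median added, as in eight of ten or more of these steps. On this step itself 65.5 kcal/mol with the median added gives 65.1 kcal/mol, 0.4 kcal/mol from the 65.5 kcal/mol at ωB97M-V/def2-TZVP: within that allowance; with nothing added the two barriers lie 0.0 kcal/mol apart; this step is one of the 241 steps counted.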